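`CCC(=O)/[CH:3]=[CH:2]/[CH2:4][S@:8](C)=[O:9]`

What does exchanging the propanoyl group on C3 for a cyclopropyl group do to the rearrangement of an allylic sulfoxide into an allylic sulfenate? In `CCC(=O)/[CH:3]=[CH:2]/[CH2:4][S@:8](C)=[O:9]`, C3 carries the propanoyl group and is doubly bonded to C2, and the methylene carbon C4 joins C2 to S8, which bears a methyl group and O9. In `C[S@:8](=[O:9])[CH2:4]/[CH:2]=[CH:3]/C1CC1` the cyclopropyl ring stands on C3, and the remaining atoms are those of the propanoyl member. For the propanoyl member the step is `CCC(=O)/[CH:3]=[CH:2]/[CH2:4][S@:8](C)=[O:9]>>CCC(=O)[C@@H:3]([CH:2]=[CH2:4])[O:9][S:8]C`, and for the cyclopropyl member it is `C[S@:8](=[O:9])[CH2:4]/[CH:2]=[CH:3]/C1CC1>>C[S:8][O:9][C@@H:3](C1CC1)[CH:2]=[CH2:4]`. In both, C3-O9 forms and C4-S8 breaks, while C2-C4 rises to a double bond, and C3-C2 and S8-O9 each drop to a single bond; the reacting atoms form a ring of five atoms at the transition state. The varied group thus sits on C3, an atom that gains a bond.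

The forecaster reasoned that the enone conjugation of the propanoyl member would be lost along the path, and that this would raise its barrier. It expected only weak conjugation to be lost in the cyclopropyl member, and it expected no polar group near the forming carbon-oxygen bond there. The forecaster concluded that the cyclopropyl member would have the lower barrier, and it guessed a definite size for the gap.

Energies are given in electronic energy at ωB97M-V/def2-TZVP//B3LYP-D3(BJ)/def2-SVP in the gas phase, unless something else is named, and a barrier is counted from the reactant at its lowest located minimum. On the two barriers, the blind forecast that the cyclopropyl member would have the lower barrier holds: the barrier in electronic energy above the reactant at its lowest located minimum at ωB97M-V/def2-TZVP//B3LYP-D3(BJ)/def2-SVP in the gas phase for the propanoyl member, 27.7 kcal/mol, is higher than that for the cyclopropyl member, 26.0 kcal/mol. The blind forecast of 2.0 kcal/mol for the gap by which the cyclopropyl member would lie below the other, both barriers taken in electronic energy above the reactant at its lowest located minimum at ωB97M-V/def2-TZVP//B3LYP-D3(BJ)/def2-SVP in the gas phase, came out 0.3 kcal/mol too large, which counts as a hit. Across the pair, the barrier in electronic energy above the reactant at its lowest located minimum at ωB97M-V/def2-TZVP//B3LYP-D3(BJ)/def2-SVP in the gas phase of the propanoyl member lies 1.7 kcal/mol above that of the cyclopropyl member.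

Now the two transition states. Bond orders are Wiberg bond orders in the IAO basis and charges are IAO charges, at B3LYP-D3(BJ)/def2-SVP. The next thing to ask about is C3-O9, the bond at the atom that carries the varied group. In the calculation, the two members are about the same in the share of its change in bond order that C3-O9 has made, the charge on C4 and the charge on S8, all at the transition state. The breaking bond is C4-S8. For that bond, the share of its change in bond order that C4-S8 has made at the transition state of the cyclopropyl member, 61%, is smaller than that at the transition state of the propanoyl member, 67%. Within each member, C4-S8 is further along than C3-O9 at the transition state of the cyclopropyl member, and at the transition state of the propanoyl member, C4-S8 is further along than C3-O9.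

Turning to charge, the charge on C3 at the transition state of the cyclopropyl member, -0.01 e, is more positive than that at the transition state of the propanoyl member, -0.08 e, and the charge on O9 at the transition state of the propanoyl member, -0.67 e, is more positive than that at the transition state of the cyclopropyl member, -0.71 e. Along the path, the transition state is central in both members. As for where the step ends, the reaction energy in electronic energy between the separate, relaxed molecules of the two sides at ωB97M-V/def2-TZVP//B3LYP-D3(BJ)/def2-SVP in the gas phase for the propanoyl member, 4.7 kcal/mol, is higher than that for the cyclopropyl member, 2.1 kcal/mol.

The barriers can also be read at the level of the geometries. The propanoyl member shows a barrier of 13.5 kcal/mol in electronic energy above the reactant at its lowest located minimum at B3LYP-D3(BJ)/def2-SVP in the gas phase for the propanoyl member. The cyclopropyl member shows a barrier of 12.5 kcal/mol in electronic energy above the reactant at its lowest located minimum at B3LYP-D3(BJ)/def2-SVP in the gas phase for the cyclopropyl member.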